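Two bonds have to be made in `C=CC[N+:8](=[CH2:2])[O-:1].C[C:3](C1CC1)=[CH2:4]>>C=CC[N:8]1[CH2:2][CH2:4][C@@:3](C)(C2CC2)[O:1]1`: C2-C4 and O1-C3. In the same step C2-N8 drops to a single bond, and C4-C3 drops to a single bond. The step drawn here, read from left to right, is a 1,3-dipolar cycloaddition of a nitrone to an alkene. On the left, the nitrone `C=CC[N+:8](=[CH2:2])[O-:1]` has its methylene end, C2, on N8, and its oxygen, O1, on that same nitrogen. N8 carries the formal positive charge and O1 the formal negative one. The allyl chain on N8 is a bystander, with its alkene drawn unchanged on both sides. The alkene partner `[CH2:4]=[C:3](C)C1CC1` has a methylene end, C4, and a carbon, C3, that bears a methyl group and a cyclopropyl ring. C2 bonds to C4 and O1 bonds to C3, which gives `C=CC[N:8]1[CH2:2][CH2:4][C@@:3](C)(C2CC2)[O:1]1`, with a five-membered ring of N8, C2, C4, C3 and O1 and no formal charges left.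

As someone who makes rings like this, I have three questions. How high is the barrier? How much energy comes out? And how far do those numbers differ from one level to another?

The saddle point and the minima on both sides were optimised at B3LYP-D3(BJ)/def2-SVP, and every other level here is a single point on those geometries. At the saddle point the reacting atoms form a ring of five atoms, and the arrangement is endo, with methyl as the reference group.

The level is B3LYP-D3(BJ)/def2-SVP in the gas phase, the energies are given in electronic energy and a barrier is counted from the separated molecules, unless something else is named. The step comes with a barrier that comes to 6.2 kcal/mol above the separated molecules, in electronic energy at B3LYP-D3(BJ)/def2-SVP in the gas phase. For the reaction as a whole, the calculation gives a reaction energy that comes to -35.5 kcal/mol between the separate, relaxed molecules of the two sides, in electronic energy at B3LYP-D3(BJ)/def2-SVP in the gas phase.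

Now take the same structures to the first single point. Here the step has a barrier that comes to 14.6 kcal/mol above the separated molecules, in electronic energy at B3LYP/def2-SVP//B3LYP-D3(BJ)/def2-SVP in the gas phase. In electronic energy in the gas phase, the change from B3LYP-D3(BJ)/def2-SVP to B3LYP/def2-SVP//B3LYP-D3(BJ)/def2-SVP raises the barrier, counted from the separated molecules, by 8.4 kcal/mol. The reaction as a whole comes out with a reaction energy that comes to -28.6 kcal/mol between the separate, relaxed molecules of the two sides, in electronic energy at B3LYP/def2-SVP//B3LYP-D3(BJ)/def2-SVP in the gas phase.

What do levels with another functional and another basis set give? The next single point puts a barrier that comes to 10.7 kcal/mol above the separated molecules, in electronic energy at M06-2X/6-311+G(d,p)//B3LYP-D3(BJ)/def2-SVP in the gas phase on the step. In electronic energy in the gas phase, the change from B3LYP-D3(BJ)/def2-SVP to M06-2X/6-311+G(d,p)//B3LYP-D3(BJ)/def2-SVP raises the barrier, counted from the separated molecules, by 4.5 kcal/mol. The two sides of the reaction are separated by a reaction energy that comes to -39.6 kcal/mol between the separate, relaxed molecules of the two sides, in electronic energy at M06-2X/6-311+G(d,p)//B3LYP-D3(BJ)/def2-SVP in the gas phase.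

That leaves one more single point, again on the same geometries. The step there has a barrier that comes to 11.7 kcal/mol above the separated molecules, in electronic energy at ωB97M-V/def2-TZVP//B3LYP-D3(BJ)/def2-SVP in the gas phase. In electronic energy in the gas phase, the change from B3LYP-D3(BJ)/def2-SVP to ωB97M-V/def2-TZVP//B3LYP-D3(BJ)/def2-SVP raises the barrier, counted from the separated molecules, by 5.5 kcal/mol. For the whole reaction this last calculation has a reaction energy that comes to -39.0 kcal/mol between the separate, relaxed molecules of the two sides, in electronic energy at ωB97M-V/def2-TZVP//B3LYP-D3(BJ)/def2-SVP in the gas phase.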